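The forecaster's first thought on seeing `CCC[c:1]1[cH:3]cc[c:5]([O:4][CH2:2][CH:9]=[CH2:8])[cH:11]1>>CCC[C:1]1=[CH:3]C=C[C:5](=[O:4])[C@H:11]1[CH2:8][CH:9]=[CH2:2]` was that the six-membered ring would have to pay for this step.

The step drawn here, read from left to right, is a Claisen-type [3,3]-sigmatropic rearrangement of an allyl vinyl or allyl aryl ether, sulfide or amine.

Reading the drawing: O4 sits on C5 and carries the allyl chain, with C2 bonded to O4, then C9, then the end carbon C8. C11 is the ring carbon between C5 and C1, and C1 carries the propyl chain. Going left to right, C11-C8 forms and O4-C2 breaks. C5-O4 rises to a double bond and C2-C9 rises to a double bond, while C9-C8 drops to a single bond. The ring comes out as a ketone at C5, and C11 holds a hydrogen and the allyl chain. The six atoms O4, C2, C9, C8, C11 and C5 make up the ring at the transition state, and that ring lies roughly as in the boat form of cyclohexane.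

The forecaster expected the ring's stabilisation, partly given up on the way to the ketone, to be the base cost of the barrier. It reasoned that a boat should eclipse the allyl chain over the ring and should cost more than a chair. The forecaster pictured the allyl chain arriving at a ring position flanked by C1 and its propyl chain. Both of these extra costs should push the barrier upward. For the geometry, the forecaster thought that the transition state would be loose, with O4-C2 stretched well beyond a normal single bond and the C11-C8 contact still long. It expected the boat to lengthen that contact a little further. The forecaster concluded that breaking would run ahead of forming and that neither would be complete. It judged that the transition state would stop short of the ring ketone and should be central between reactant and product.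

Energies next. Unless the sentence names something else, read every energy as free energy (harmonic, 1 atm) at B3LYP-D3(BJ)/def2-TZVP on geometries from B3LYP-D3(BJ)/def2-SVP in the gas phase and every barrier as measured from the reactant at its lowest located minimum.

For the climb out of `C=CCOc1cccc(CCC)c1`, the calculation gives a barrier of 34.4 kcal/mol at B3LYP-D3(BJ)/def2-TZVP//B3LYP-D3(BJ)/def2-SVP in the gas phase, in free energy (harmonic, 1 atm), above the reactant at its lowest located minimum. The blind forecast of 39.0 kcal/mol for the barrier in free energy (harmonic, 1 atm) above the reactant at its lowest located minimum at B3LYP-D3(BJ)/def2-TZVP//B3LYP-D3(BJ)/def2-SVP in the gas phase turned out 4.6 kcal/mol too high. The step to `C=CC[C@@H]1C(=O)C=CC=C1CCC` comes with a reaction energy of 8.4 kcal/mol at B3LYP-D3(BJ)/def2-TZVP//B3LYP-D3(BJ)/def2-SVP in the gas phase, in free energy (harmonic, 1 atm), between the reactant and the product, each at its lowest located minimum.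

Now the geometry, starting with the bond that breaks. The path opens with O4-C2 measuring 1.42 Å at the reactant end of the path and reaches O4-C2 measuring 2.17 Å at the transition state. The forecast of 2.05 Å for O4-C2 turned out 0.12 Å too short, which counts as a hit. On the side of the new bond, the path ends with C11-C8 measuring 1.57 Å at the product end of the path, and the optimised transition state has C11-C8 measuring 2.27 Å at the transition state. The forecast of 2.25 Å for C11-C8 turned out 0.02 Å too short, which counts as a hit.

What do the electrons do meanwhile? Charges are IAO charges and bond orders are Wiberg bond orders in the IAO basis, at B3LYP-D3(BJ)/def2-SVP. On the oxygen of the breaking bond, the path starts with O4 with a charge of -0.33 e at the reactant end of the path and arrives at O4 with a charge of -0.46 e at the transition state. Its carbon partner goes from C2 with a charge of -0.04 e at the reactant end of the path to C2 with a charge of -0.16 e at the transition state.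

The two bonds drawn as changing stand at a bond order of 0.34 for C11-C8 and a bond order of 0.27 for O4-C2. Along the allyl chain the transition state has a bond order of 1.52 for C2-C9 and a bond order of 1.43 for C9-C8. Next to the oxygen it has a bond order of 1.45 for C5-O4 and a bond order of 1.18 for C11-C5. Round the ring come a bond order of 1.25 for C1-C11 and a bond order of 1.53 for C3-C1.

As for the sequence, along the path O4-C2 changes before C11-C8. The path has a single stage. In numbers, O4-C2 has made 72% of its change in bond order at the transition state, and C11-C8 has made 36% of its change in bond order. The two forming and breaking bonds have made 54% of their change in bond order on average. The blind forecast that the transition state would be central holds: this is a central transition state. On the same geometries the more reliable ωB97M-V/def2-TZVP puts this step's barrier 9.1 kcal/mol higher than B3LYP-D3(BJ)/def2-TZVP does.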